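What could the forecaster see, and what could it not? It had the drawn step, `Cl[C:4]1=[CH:3]C[CH:7]=[CH:5]1.C/[N:2]=[CH:1]/c1cccc(F)c1>>C[N:2]1[C@@H:7]2C[C@@H:3]([C:4](Cl)=[CH:5]2)[C@H:1]1c1cccc(F)c1`, and the list of bonds that change, and it had no number of the calculation at all.

The step drawn here, read from left to right, is a hetero-Diels-Alder reaction of a diene with a heterodienophile.

Which atoms belong to which molecule? Partner A is `Cl[C:4]1=[CH:3]C[CH:7]=[CH:5]1`, which bears C3, C4, C5 and C7, and partner B is `C/[N:2]=[CH:1]/c1cccc(F)c1`, which bears C1 and N2. In partner A a ring of five carbons holds the diene, C3 and C7 are joined through a methylene carbon, and chlorine is bonded to C4. In partner B, N2 carries a methyl group and C1 carries a fluorophenyl ring.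

What has to change? Two bonds form, C3-C1 and C7-N2. C4-C5 rises to a double bond, C3-C4 and C5-C7 each drop to a single bond, and C1-N2 drops to a single bond. The path drawn is endo, and its reacting atoms form a ring of six atoms.

How would the two new bonds develop? The forecaster reasoned that C1 would be the electron-poor end of the imine and N2 the electron-rich end. It reasoned that the lone pairs of the chlorine on C4 would push electron density onto C3. The forecaster concluded that C3 would be the more nucleophilic end and would reach for C1 first. It expected C3-C1 to be considerably shorter than C7-N2 at the transition state. It expected C7-N2 to be still quite long because nitrogen would be a poor acceptor and the imine a weakly activated partner.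

Where on the path would the saddle point lie? The forecaster judged that one bond partly made and the other beginning would make the transition state central.

How high would the barrier be? The forecaster argued that the imine lacked strong withdrawing activation and that the chlorine would be a mild donor. It expected both features to push the barrier up, and it expected the locked ring of the diene to hold the barrier back.

Now the optimised structure, and the carbon-carbon bond in it. The saddle point has a C3-C1 distance of 2.38 Å at the transition state. The forecast of 2.15 Å for C3-C1 was 0.23 Å too short.

The carbon-nitrogen bond comes next, and the calculation places it at a C7-N2 distance of 1.87 Å. The forecast of 2.40 Å for C7-N2 was 0.53 Å too long.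

What do these two bonds reach in the product? The finished bonds come to a C3-C1 distance of 1.58 Å at the product end of the path and a C7-N2 distance of 1.49 Å.

How far has the electronic change gone at the saddle point? Charges are IAO charges and bond orders are Wiberg bond orders in the IAO basis, at B3LYP-D3(BJ)/def2-SVP. Inside the diene the calculation shows a bond order of 1.43 for C4-C5 at the transition state, a bond order of 1.38 for C3-C4 and a bond order of 1.30 for C5-C7. The old imine bond stands at a bond order of 1.39 for C1-N2. The new bonds carry a bond order of 0.32 for C3-C1 and a bond order of 0.54 for C7-N2. C3-C1 has made 34% of its change in bond order, and C7-N2 has made 56% of its change in bond order. At the transition state, C3-C1 is less advanced than C7-N2. The two forming bonds have made 45% of their change in bond order on average at the transition state. The blind forecast that the transition state would be central holds: the saddle point is central. The path has a single stage.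

What do the frontier orbitals of the two molecules look like? Energies are given in electronic energy at ωB97M-V/def2-TZVP//B3LYP-D3(BJ)/def2-SVP in the gas phase and a barrier is counted from the separated molecules, unless something else is named. Partner A offers the HOMO of partner A at -6.2 eV at B3LYP-D3(BJ)/def2-SVP and the LUMO of partner A at -0.9 eV at B3LYP-D3(BJ)/def2-SVP. Partner B offers the HOMO of partner B at -6.7 eV at B3LYP-D3(BJ)/def2-SVP and the LUMO of partner B at -1.5 eV at B3LYP-D3(BJ)/def2-SVP. The gap from the HOMO of partner B to the LUMO of partner A at B3LYP-D3(BJ)/def2-SVP, 5.9 eV, is larger than the gap from the HOMO of partner A to the LUMO of partner B at B3LYP-D3(BJ)/def2-SVP, 4.7 eV.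

What does it cost to bring the two partners into the shapes they have at the saddle point? The electronic distortion energy of partner B at B3LYP-D3(BJ)/def2-SVP in the gas phase, 11.4 kcal/mol, is smaller than that of partner A, 24.5 kcal/mol. The 24.5 kcal/mol of electronic energy to distort partner A, the 11.4 kcal/mol of electronic energy to distort partner B and the electronic interaction energy of -17.4 kcal/mol between them add up to the barrier of 18.5 kcal/mol in electronic energy above the separated molecules at B3LYP-D3(BJ)/def2-SVP in the gas phase.

What does the whole step release? From the separate molecules to the product the calculation arrives at a -16.1 kcal/mol reaction energy between the separate, relaxed molecules of the two sides, in electronic energy at ωB97M-V/def2-TZVP//B3LYP-D3(BJ)/def2-SVP in the gas phase.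

One height remains to settle, the climb to the saddle point. Here the calculation delivers a barrier that comes to 24.8 kcal/mol above the separated molecules, in electronic energy at ωB97M-V/def2-TZVP//B3LYP-D3(BJ)/def2-SVP in the gas phase. The blind forecast of 26.0 kcal/mol for the barrier in electronic energy above the separated molecules at ωB97M-V/def2-TZVP//B3LYP-D3(BJ)/def2-SVP in the gas phase was 1.2 kcal/mol too high, which counts as a hit.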